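`C[S@:5](=[O:6])[S:1][CH2:7]c1ccc(F)cc1`

How far, and which way, is the barrier of a step like this one corrected, and what margin do I keep on a further step?

Start with the ring of the reacting atoms at the saddle point, a ring of five atoms: H7, O6, S5, S1 and C7. The reaction as drawn is `C[S@:5](=[O:6])[S:1][CH2:7]c1ccc(F)cc1>>C[S:5][OH:6].Fc1ccc([CH:7]=[S:1])cc1`. As drawn, from left to right, this step is a syn elimination of a thiosulfinate over five centres, giving a thiocarbonyl compound and a sulfenic acid.

One molecule reacts, `C[S@:5](=[O:6])[S:1][CH2:7]c1ccc(F)cc1`, and every atom in it is formally neutral. S5 is a stereocentre as drawn, and it bears a methyl group, a double bond to O6 and a single bond to S1. O6 is terminal, bonded to S5 alone. S1 links S5 to C7, a methylene carbon. C7 bears two hydrogens, H7 among them, and a benzene ring that carries a fluorine para to C7.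

The H7-O6 bond forms, H7-C7 breaks and S1-S5 breaks. C7-S1 rises to a double bond, and S5-O6 drops to a single bond. New in `Fc1ccc([CH:7]=[S:1])cc1` is the thiocarbonyl group, with S1 terminal on C7 and one hydrogen left on C7. New in `C[S:5][OH:6]` is the hydroxyl group on S5, with the former H7 now on O6.

In the steps of this class one molecule passes through the saddle point; either barrier is a height above the reactant at its lowest located minimum; energies, harmonic frequencies and geometries are from B3LYP-D3(BJ)/def2-SVP, the gas ideal, 1 atm, 298.15 K. Three terms lead from the electronic barrier to the free energy of activation: zero-point energy, thermal enthalpy, and minus the temperature times the entropy, each as a change. For this step the calculation gives 15.4 kcal/mol in electronic energy and 11.7 kcal/mol in free energy: its correction is -3.7 kcal/mol. 96 of this class's steps give a median correction of -3.2 kcal/mol; their middle four fifths span -4.1 kcal/mol to -2.8 kcal/mol; the step told here lies inside that range. A margin of 0.9 kcal/mol around the electronic barrier less 3.2 kcal/mol took in at least four in five of these steps: keep it for a further step. 15.4 kcal/mol less 3.2 kcal/mol leaves 12.2 kcal/mol; computed: 11.7 kcal/mol; the gap, 0.5 kcal/mol, lies inside the margin. The def2-SVP basis is too small for the bonds of oxidised sulfur. With the geometries unchanged, a better level, ωB97M-V/def2-TZVP, gives this step an electronic barrier of 26.4 kcal/mol.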